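Take this step as drawn: `C[Si](C)(C)O[C:3]1=[C:7](C(F)(F)F)[O:2][C:6](=[O:9])[C:1]1=[O:4]>>C[Si](C)(C)O[C:3]([C:7](C(F)(F)F)=[O:2])=[C:1]=[O:4].[C-:6]#[O+:9]`. Start with what sits on the reacting atoms. The reactant holds a ring of five atoms. C3 carries the trimethylsilyloxy group, and a double bond joins it to C7, which carries the trifluoromethyl group. C7 is bonded to the ring oxygen O2, O2 to the carbonyl carbon C6, C6 to the ketone carbon C1, and C1 closes the ring back onto C3.

So what has to happen on the way across the arrow? Read it off the drawing. O2-C6 breaks and C6-C1 breaks, and C6 leaves with its oxygen O9 as a molecule of its own. What is left of the ring? An open chain. O2-C7 rises to a double bond, C1-C3 rises to a double bond, and C3-C7 drops to a single bond, while in the molecule that leaves, C6-O9 rises to a triple bond. As drawn, from left to right, this step is a loss of carbon monoxide from a furan-2,3-dione to an alpha-oxoketene.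

Three things are open now. How high is the saddle point that this step has to cross? From where do you count that height? And how does the number move when you keep the geometries and change the method?

For everything that comes, keep this in mind: unless something else is named, an energy here is an electronic energy at ωB97M-V/def2-TZVP on geometries from B3LYP-D3(BJ)/def2-SVP in the gas phase, and a barrier is counted from the reactant at its lowest located minimum. So how high? In front of this step stands a barrier of 31.5 kcal/mol in electronic energy above the reactant at its lowest located minimum at ωB97M-V/def2-TZVP//B3LYP-D3(BJ)/def2-SVP in the gas phase.

From where is that counted? The left of the arrow shows one molecule, so no pair of partners comes into the count. The minimum at the reactant end of the path is a starting point of its own. Counted from there, the step has a barrier of 31.5 kcal/mol in electronic energy above the minimum at the reactant end of the path at ωB97M-V/def2-TZVP//B3LYP-D3(BJ)/def2-SVP in the gas phase.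

Now keep the geometries and change the method. What does each one give? The barrier in electronic energy above the reactant at its lowest located minimum in the gas phase, always with the saddle point and the minima on both sides as optimised at B3LYP-D3(BJ)/def2-SVP, comes to 32.1 kcal/mol at B3LYP-D3(BJ)/def2-SVP, 33.2 kcal/mol at M06-2X/6-31G(d), 32.7 kcal/mol at ωB97X-D/6-311+G(d,p), 34.1 kcal/mol at ωB97X-D/def2-TZVP and 31.5 kcal/mol at ωB97M-V/def2-TZVP.

Take the geometry's own level as your reference and go through the others in turn. Set against B3LYP-D3(BJ)/def2-SVP, M06-2X/6-31G(d)//B3LYP-D3(BJ)/def2-SVP raises the barrier, counted from the reactant at its lowest located minimum, by 1.1 kcal/mol, both in electronic energy in the gas phase. On the same saddle point, set against B3LYP-D3(BJ)/def2-SVP, ωB97X-D/6-311+G(d,p)//B3LYP-D3(BJ)/def2-SVP moves the barrier, counted from the reactant at its lowest located minimum, by 0.6 kcal/mol, which counts as about the same, both in electronic energy in the gas phase. For your third comparison, set against B3LYP-D3(BJ)/def2-SVP, ωB97X-D/def2-TZVP//B3LYP-D3(BJ)/def2-SVP raises the barrier, counted from the reactant at its lowest located minimum, by 2.0 kcal/mol, both in electronic energy in the gas phase.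

Where does the step lead? Two products stand on the right of the arrow. The step has a reaction energy in electronic energy between the minima at the two ends of the path at B3LYP-D3(BJ)/def2-SVP in the gas phase that comes to 24.1 kcal/mol. The path shows a reaction energy in electronic energy between the minima at the two ends of the path at ωB97M-V/def2-TZVP//B3LYP-D3(BJ)/def2-SVP in the gas phase that comes to 18.0 kcal/mol.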